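Take a look at the board: `O=[N+]([O-])c1cc[c:6]([O:4]/[CH:5]=[N:7]/c2ccccc2)cc1>>O=[N+]([O-])c1cc[c:6]([N:7](c2ccccc2)[CH:5]=[O:4])cc1`. The forecaster reasoned at once that the imine nitrogen N7 would attack the ring carbon C6, and that the aryl group would move from oxygen to nitrogen. The step drawn here, read from left to right, is a Chapman rearrangement.

Now read the structures with me. What is bonded to what? On the left, C6 of the nitrophenyl ring carries O4, O4 is joined to C5, and C5 is double-bonded to N7, which bears a phenyl group. The nitro group stands on the ring opposite C6. On the right, N7 holds the phenyl ring, the nitrophenyl ring and C5, while C5 is double-bonded to O4. So C6-N7 forms and C6-O4 breaks, O4-C5 rises to a double bond and C5-N7 drops to a single bond.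

How high should the climb be? You have only these drawings, so you argue as the forecaster did. It reasoned that the nitro group would pull electron density out of the ring and make C6 easier to attack. A strong driving force was expected too, because the amide carbonyl should be the more stable group. Against that, the forecaster argued that the short tether through O4 and C5 would force N7 into an awkward approach to C6, and that this would keep the step from being easy. From that balance the forecaster inferred one figure for the barrier.

And the transition state? The forecaster expected C6-O4 to be clearly stretched from a normal aryl ether bond, and it expected C6-N7 to be somewhat longer still. It reasoned that attack on the ring would be comparatively easy, and that bond breaking would have to go a good way to relieve the ring. The forecaster concluded that the tether would force both partial bonds to comparable lengths, and that the transition state would be central despite the driving force.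

Now the calculation. Barriers are counted from the reactant at its lowest located minimum; unless something else is named they are given in electronic energy, in the gas phase, at ωB97M-V/def2-TZVP//B3LYP-D3(BJ)/def2-SVP. How high is the climb? The calculation arrives at a barrier in electronic energy above the reactant at its lowest located minimum at ωB97M-V/def2-TZVP//B3LYP-D3(BJ)/def2-SVP in the gas phase that comes to 40.4 kcal/mol. The blind forecast of 27.0 kcal/mol for the barrier in electronic energy above the reactant at its lowest located minimum at ωB97M-V/def2-TZVP//B3LYP-D3(BJ)/def2-SVP in the gas phase came out 13.4 kcal/mol too low. For the two ends of the step, the computed balance is a reaction energy in electronic energy between the separate, relaxed molecules of the two sides at ωB97M-V/def2-TZVP//B3LYP-D3(BJ)/def2-SVP in the gas phase that comes to -17.5 kcal/mol.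

What does the saddle point look like? Start with C6-O4. The optimised structures have C6-O4 at 1.37 Å at the reactant end of the path and C6-O4 at 1.67 Å at the transition state. The forecast of 1.92 Å for C6-O4 came out 0.25 Å too long. Turn now to the other bond at the ring carbon. Here you find C6-N7 at 1.42 Å at the product end of the path and C6-N7 at 1.79 Å at the transition state. The forecast of 1.98 Å for C6-N7 came out 0.19 Å too long.

Lengths are one measure, and you can add two others. The charges are IAO charges and the bond orders are of Wiberg's kind, in the IAO basis, at B3LYP-D3(BJ)/def2-SVP. The saddle point has a C6-N7 bond order of 0.54 at the transition state and a C6-O4 bond order of 0.61. Inside the tether you read an O4-C5 bond order of 1.31 and a C5-N7 bond order of 1.54. What of the atoms themselves? Oxygen O4 carries a charge of -0.27 e on O4 at the reactant end of the path and a charge of -0.35 e on O4 at the transition state. Nitrogen N7 carries a charge of -0.31 e on N7 at the reactant end of the path and a charge of -0.19 e on N7 at the transition state. The ring carbon has a charge of 0.21 e on C6 at the reactant end of the path and a charge of 0.26 e on C6 at the transition state.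

How does the path run, and where on it does the saddle point stand? Along the path the bonds change in one stage. C6-N7 stands at 50% of its change in bond order at the transition state, and C6-O4 stands at 41% of its change in bond order. The two forming and breaking bonds have made 45% of their change in bond order on average. The blind forecast that the transition state would be central holds: the transition state is central.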